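What sits at the reacting atoms? In `N#Cc1ccc([N:6]=[N+:9]=[N-:4])cc1.C[C:5](C=O)=[CH2:7]>>C[C@:5]1(C=O)[N:4]=[N:9][N:6](c2ccc(C#N)cc2)[CH2:7]1` the benzene ring with its para cyano group stands on N6, at one end of the chain N6, N9, N4, while C5 carries a methyl group and the aldehyde group and C7 is a bare methylene end. The step drawn here, read from left to right, is a 1,3-dipolar cycloaddition of an azide to an alkene. The bonds N6-C7 and N4-C5 must form, and the ring that they close has five atoms. C7-C5 drops to a single bond and N6-N9 drops to a single bond.

What would one expect from these structures alone? The forecaster reasoned that the cyano group should pull density from the azide. The forecaster thought that the aldehyde group should leave the alkene electron-poor as well. It expected two electron-poor partners to pair less well than a donor with an acceptor. The forecaster reasoned that the conjugation of the aldehyde group with the alkene should be partly sacrificed at C5. The forecaster concluded that these costs should add to the barrier. For the overall change, the forecaster reasoned that trading two pi bonds for two sigma bonds should release energy. It expected the lost delocalization of the azide, the new quaternary centre at C5 and the lost conjugation of the aldehyde group to trim that gain.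

How high is the barrier, then? Unless something else is named, barriers are counted from the separated molecules and given in electronic energy, in the gas phase, at ωB97M-V/def2-TZVP//B3LYP-D3(BJ)/def2-SVP. The calculation gives a barrier of 20.0 kcal/mol at ωB97M-V/def2-TZVP//B3LYP-D3(BJ)/def2-SVP in the gas phase, in electronic energy, above the separated molecules. The blind forecast of 25.0 kcal/mol for the barrier in electronic energy above the separated molecules at ωB97M-V/def2-TZVP//B3LYP-D3(BJ)/def2-SVP in the gas phase lies 5.0 kcal/mol over the calculated value.

Is that the only honest starting point? The two partners can also sit together as a complex, a minimum of its own. Counted that way, the step has a barrier of 22.4 kcal/mol at ωB97M-V/def2-TZVP//B3LYP-D3(BJ)/def2-SVP in the gas phase, in electronic energy, above the complex of the two partners. How far apart do the two zeros lie? Counted from the complex of the two partners the barrier in electronic energy at B3LYP-D3(BJ)/def2-SVP in the gas phase is 4.8 kcal/mol higher than counted from the separated molecules. Keep basis-set superposition in mind: with a double-zeta basis, partners that sit close use each other's basis functions, so the complex and the saddle point both come out a few kcal/mol too low relative to the separated molecules.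

What does the method do to one and the same saddle point? One set of structures, the saddle point and the minima on both sides as optimised at B3LYP-D3(BJ)/def2-SVP, gives a barrier in electronic energy above the separated molecules in the gas phase of 13.6 kcal/mol at B3LYP-D3(BJ)/def2-SVP, 19.7 kcal/mol at B3LYP/6-31G(d), 17.5 kcal/mol at ωB97X-D/def2-SVP and 20.0 kcal/mol at ωB97M-V/def2-TZVP. How large is each shift against the reference? With B3LYP-D3(BJ)/def2-SVP as the reference, B3LYP/6-31G(d)//B3LYP-D3(BJ)/def2-SVP gives a barrier, counted from the separated molecules, that is 6.1 kcal/mol higher, in electronic energy in the gas phase. With B3LYP-D3(BJ)/def2-SVP as the reference, ωB97X-D/def2-SVP//B3LYP-D3(BJ)/def2-SVP gives a barrier, counted from the separated molecules, that is 3.9 kcal/mol higher, in electronic energy in the gas phase.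

Where does the step lead? It has a reaction energy of -28.0 kcal/mol at ωB97M-V/def2-TZVP//B3LYP-D3(BJ)/def2-SVP in the gas phase, in electronic energy, between the separate, relaxed molecules of the two sides. The blind forecast of -28.0 kcal/mol for the reaction energy in electronic energy between the separate, relaxed molecules of the two sides at ωB97M-V/def2-TZVP//B3LYP-D3(BJ)/def2-SVP in the gas phase is exactly the calculated value and counts as a hit. The path has a reaction energy of -25.6 kcal/mol at ωB97M-V/def2-TZVP//B3LYP-D3(BJ)/def2-SVP in the gas phase, in electronic energy, between the minima at the two ends of the path. The same path shows a reaction energy of -20.2 kcal/mol at B3LYP-D3(BJ)/def2-SVP in the gas phase, in electronic energy, between the minima at the two ends of the path.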